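`CC(C)(C)[C:8](=O)[O:9]/[C:4](C)=[CH:3]\[C:7](C(F)(F)F)=[O:6]>>CC(C)(C)[C:8](=O)[O:6]/[C:7](C(F)(F)F)=[CH:3]\[C:4](C)=[O:9]`

`C/[C:4](=[CH:3]/[C:7](C(F)(F)F)=[O:6])[O:9][C:8](=O)c1ccccc1F>>C[C:4](/[CH:3]=[C:7](/C(F)(F)F)[O:6][C:8](=O)c1ccccc1F)=[O:9]`

The two reactions shown share their class: either one, taken from left to right as drawn, is a 1,5-shift of an acyl group between the two oxygens of an enol ester of a 1,3-dicarbonyl compound.

Same in the tert-butyl member and the 2-fluorophenyl member: a chain of five atoms, O9, C4, C3, C7 and O6, with a methyl group on C4 and a trifluoromethyl group on C7, plus an acyl carbon C8 that has its own doubly bonded oxygen. On the left-hand side of each reaction stands an enol ester: C8 sits on O9, C4 is the enol carbon, and C7 is a ketone carbon with O6 as its carbonyl oxygen. On the right-hand side stands the isomeric enol ester: C8 sits on O6, C7 is the enol carbon, and C4 is the ketone carbon with O9 as its carbonyl oxygen. The right-hand side has the new bond O6-C8, and O9-C8 is lost. As drawn, C7-C3 rises to a double bond and C4-O9 rises to a double bond, while O6-C7 drops to a single bond and C3-C4 drops to a single bond. The one changed group is the substituent on C8: tert-butyl in the tert-butyl member, 2-fluorophenyl in the 2-fluorophenyl member. On both sides it sits directly on C8, an atom whose bonds change. The tert-butyl group is attached through its quaternary carbon, the 2-fluorophenyl group through a ring carbon. The fluorine stands further off, on the ring carbon next to that one.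

The level B3LYP-D3(BJ)/def2-SVP and the gas phase are common to the four reaction energies; two reaction energies within 1.0 kcal/mol of each other are too close to call; otherwise the more negative one is named as the lower; for both members the reaction energy is taken between the reactant and the product, each at its lowest located minimum, right-hand side less left-hand side; neither kind of energy has structures of its own: structures and harmonic frequencies are those of B3LYP-D3(BJ)/def2-SVP; the conditions behind a free energy are an ideal gas at 1 atm for each molecule, and 298.15 K.

In electronic energy the reaction energy of the tert-butyl member is -0.1 kcal/mol and that of the 2-fluorophenyl member 0.6 kcal/mol; neither is named as the lower, since 0.7 kcal/mol is too close to call.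

In free energy, -0.1 kcal/mol is computed as the reaction energy of the tert-butyl member, 1.0 kcal/mol as that of the 2-fluorophenyl member, so that the tert-butyl member lies 1.1 kcal/mol lower.

The 2-fluorophenyl member's reaction energy less the tert-butyl member's equals the energy of an exchange on paper, in which the 2-fluorophenyl member's reaction runs forwards and the tert-butyl member's backwards.

The tert-butyl member's reaction energy shifts by 0.0 kcal/mol between electronic energy and free energy; the 2-fluorophenyl member's shifts by +0.4 kcal/mol; with its sign, the difference is +0.7 kcal/mol before and +1.1 kcal/mol after the change, 0.4 kcal/mol apart.

In this class, where 294 pairs of 224 reactions are counted, signs aside, the median is 0.4 kcal/mol for a reaction energy's shift and 0.4 kcal/mol for a difference's change, and 0.8 kcal/mol bounds the change in eight pairs out of ten; a lower member can be named in electronic energy in 76 pairs: in free energy the same member is lower in 54, the other in none, and the call is too close in 22; this pair was itself counted.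

For one more pair from the class, take the difference in free energy to be its value in electronic energy: within 0.8 kcal/mol of that value eight times out of ten; in 54 of the 76 ranked pairs the lower member stays the same; in this class one reaction energy alone shifts no more than a difference changes: 0.4 kcal/mol against 0.4 kcal/mol in the median; agreement between the two settings is counted; the accuracy of the harmonic treatment is a separate matter.

Carried over unchanged, this pair's difference would be off by 0.4 kcal/mol, within the 0.8 kcal/mol allowed; the call is too close in electronic energy; in free energy the lower reaction energy belongs to the tert-butyl member.

How often such an estimate holds was counted on some computed cases of the class; for further cases it may hold less often.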